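The nitrile oxide `[CH:1]#[N+:5][O-:6]` has two reactive ends: C1 carries a single hydrogen, and O6 carries the formal negative charge, with the formally positive N5 between them. The alkene `[CH2:2]=[C:9](OC(C)=O)C(=O)OC` has two distinct carbons. C9 carries an ester group and an acetoxy group and has no hydrogen, while C2 is a bare methylene end. Each end of the nitrile oxide can therefore meet either alkene carbon, and two pairings are open.

The substituted carbon at carbon path is `[CH:1]#[N+:5][O-:6].COC(=O)[C:9](OC(C)=O)=[CH2:2]>>COC(=O)[C@:9]1(OC(C)=O)[CH:1]=[N:5][O:6][CH2:2]1`: C1-C9 and O6-C2 form. The substituted carbon at oxygen path is `[CH:1]#[N+:5][O-:6].COC(=O)[C:9](OC(C)=O)=[CH2:2]>>COC(=O)[C@@:9]1(OC(C)=O)[O:6][N:5]=[CH:1][CH2:2]1`: C1-C2 and O6-C9 form. Each path forms two bonds, C9-C2 drops to a single bond, and C1-N5 drops to a double bond. The products `COC(=O)[C@:9]1(OC(C)=O)[CH:1]=[N:5][O:6][CH2:2]1` and `COC(=O)[C@:9]1(OC(C)=O)[CH2:2][CH:1]=[N:5][O:6]1` are each built on a five-membered ring. In `COC(=O)[C@:9]1(OC(C)=O)[CH:1]=[N:5][O:6][CH2:2]1`, C9 is bonded to C1 and C2 in the ring. In `COC(=O)[C@:9]1(OC(C)=O)[CH2:2][CH:1]=[N:5][O:6]1`, C9 is bonded to O6 and C2 in the ring. The ester group and the acetoxy group stay on C9 in each product.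

The forecaster reasoned that C9 with its two substituents should take the small oxygen end of the nitrile oxide. It reasoned that building a carbon-carbon bond at that fully substituted carbon would cost more than building a carbon-oxygen bond there. The forecaster argued that the acetoxy group would push electron density onto C2. It argued that the ester group would pull density from the same carbon, and that the net polarization should still leave C2 best matched to C1. The forecaster thought that C1 would be the electron-poor end and that O6 would be the electron-rich end. It reasoned that the two groups on C9 would stabilise partial radical or cationic character there, and that oxygen arriving at C9 should suit that character. The forecaster expected that the path with oxygen bonding to C9 would have the lower barrier. The forecaster judged that the small size of the nitrile oxide would limit the gap between the two barriers.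

Unless something else is named, an energy here is an electronic energy at ωB97M-V/def2-TZVP on geometries from B3LYP-D3(BJ)/def2-SVP in the gas phase, and a barrier is counted from the separated molecules. On the two barriers, the blind forecast that the substituted carbon at oxygen path would have the lower barrier holds: the barrier in electronic energy above the separated molecules at ωB97M-V/def2-TZVP//B3LYP-D3(BJ)/def2-SVP in the gas phase on the substituted carbon at carbon path, 15.2 kcal/mol, is higher than that on the substituted carbon at oxygen path, 12.5 kcal/mol. The blind forecast of 3.5 kcal/mol for the gap by which the substituted carbon at oxygen path would lie below the other, both barriers taken in electronic energy above the separated molecules at ωB97M-V/def2-TZVP//B3LYP-D3(BJ)/def2-SVP in the gas phase, came out 0.8 kcal/mol too large, which counts as a hit.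

The reacting atoms form a ring of five atoms at each transition state, and in each the carbonyl group of the methyl ester is s-cis to the reacting C9-C2 double bond. The bond orders are of Wiberg's kind, in the IAO basis, at B3LYP-D3(BJ)/def2-SVP. Along the substituted carbon at carbon path, the calculation has C1-C9 stands at 30% of its change in bond order at the transition state of the substituted carbon at carbon path, and O6-C2 stands at 32% of its change in bond order. At the transition state of the substituted carbon at carbon path, O6-C2 and C1-C9 are about equally far along. Turning to the substituted carbon at oxygen path, C1-C2 stands at 32% of its change in bond order at the transition state of the substituted carbon at oxygen path, and O6-C9 stands at 16% of its change in bond order. C1-C2 is further along than O6-C9 at the transition state of the substituted carbon at oxygen path.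

With the two saddle points described, the comparison of their energies can be made: the barrier in electronic energy above the separated molecules at ωB97M-V/def2-TZVP//B3LYP-D3(BJ)/def2-SVP in the gas phase of the substituted carbon at carbon path lies 2.7 kcal/mol above that of the substituted carbon at oxygen path. The substituted carbon at oxygen path is favoured over the substituted carbon at carbon path, of the paths computed.

What sets the two transition states apart? One question is how far the forming bonds have come overall: the mean share of their change in bond order that the two forming bonds have made at the transition state of the substituted carbon at carbon path, 31%, is larger than that at the transition state of the substituted carbon at oxygen path, 24%. A second question is how evenly the two bonds move: the synchronicity at the transition state of the substituted carbon at oxygen path, 0.65, is smaller than that at the transition state of the substituted carbon at carbon path, 0.97. As to the place of the saddle points on the way to the products, the transition state is early in both paths.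

The two ring products can be compared as well: the reaction energy in electronic energy between the separate, relaxed molecules of the two sides at ωB97M-V/def2-TZVP//B3LYP-D3(BJ)/def2-SVP in the gas phase on the substituted carbon at oxygen path, -52.7 kcal/mol, is lower than that on the substituted carbon at carbon path, -46.8 kcal/mol. A final comparison takes the same pair of barriers from the energies of the geometry step: the barrier in electronic energy above the separated molecules at B3LYP-D3(BJ)/def2-SVP in the gas phase on the substituted carbon at oxygen path, 6.9 kcal/mol, is lower than that on the substituted carbon at carbon path, 10.9 kcal/mol.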